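`C[N+:4]([B-:7](F)(F)[CH2:6][C:3](c1ccncc1)=[CH2:8])=[CH2:5]`

The ring in which the bonds change runs through six atoms: N4, B7, C6, C3, C8 and C5. The reaction as drawn is `C[N+:4]([B-:7](F)(F)[CH2:6][C:3](c1ccncc1)=[CH2:8])=[CH2:5]>>C[N:4]([B:7](F)F)[CH2:5][CH2:8][C:3](c1ccncc1)=[CH2:6]`. As drawn, from left to right, this step is a transfer of the allyl group from boron to the imine carbon within the adduct of an allylborane with an imine, over a ring of six, giving an aminoborane. In the reactant, B7 carries two fluorines and is bonded to N4 and to the methylene carbon C6. N4 carries a methyl group and stands in a double bond to C5. C6 is joined to C3, which bears the pyridine ring and stands in a double bond to the terminal methylene carbon C8. So the ring is open between C8 and C5 on the reactant side.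

Read from the two sides of the drawing, one bond forms, C8-C5, and one breaks, C6-B7. C3-C6 rises to a double bond, C8-C3 drops to a single bond, and N4-C5 drops to a single bond. B7-N4 is drawn single on both sides. In the product, B7 keeps its two fluorines and its bond to N4, C5 has become a methylene carbon joined to C8, and C3 bears a terminal double bond to C6.

In what follows, charges are IAO charges and bond orders are Wiberg bond orders in the IAO basis. For the path, energies are given in electronic energy at B3LYP-D3(BJ)/def2-SVP in the gas phase and a barrier is counted from the minimum at the reactant end of the path, unless something else is named. The atoms to look at along the path are C8 and C5, and beside them C6 and B7. In the calculation, 2% into the stretch of the path in which the bonds change, the electronic energy at B3LYP-D3(BJ)/def2-SVP in the gas phase stands at 1.3 kcal/mol above the minimum at the reactant end of the path; C8-C5 is 2.63 Å long (bond order 0.11), C6-B7 is 1.67 Å long (0.81).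

Where does the transition state lie? The transition state is reached at 38% of the stretch of the path in which the bonds change. This saddle point carries a barrier of 4.4 kcal/mol above the minimum at the reactant end of the path, in electronic energy at B3LYP-D3(BJ)/def2-SVP in the gas phase. Beside it stands a barrier of 7.8 kcal/mol above the minimum at the reactant end of the path, in electronic energy at ωB97M-V/def2-TZVP//B3LYP-D3(BJ)/def2-SVP in the gas phase. The ring of six reacting atoms at the transition state is a chair.

How is the transition state placed by its bond orders? Early or late is judged here by the bond orders: on average the two forming and breaking bonds have come 33% of their way at the transition state (early under 40%, late over 60%), which makes it early; the place on the way, in per cent of the stretch, is a second measure. Which of the two bonds has come further there? At the transition state, C8-C5 is further along than C6-B7.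

Do C8-C5 and C6-B7 change together or one after the other? Along the path C6-B7 lags behind C8-C5. In figures, C8-C5 is half changed at 43% of the stretch of the path in which the bonds change, and C6-B7 is half changed at 59% of that stretch. The path runs in one stage.

The pairs to read once more are C8 with C5 and C6 with B7. Subsequently, 98% into the stretch of the path in which the bonds change, the electronic energy at B3LYP-D3(BJ)/def2-SVP in the gas phase stands at 17.9 kcal/mol below the minimum at the reactant end of the path; C8-C5 is 1.56 Å long (bond order 0.96), C6-B7 is 2.49 Å long (0.09). The point at 98% of that stretch is not the path's end: its energy stands 5.4 kcal/mol above the minimum at the product end of the path. The step has a reaction energy that comes to -23.3 kcal/mol between the minima at the two ends of the path, in electronic energy at B3LYP-D3(BJ)/def2-SVP in the gas phase.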